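How far does the barrier of this step depend on the calculation behind it, and what do I allow for on the next one?

Let us take it slowly and start from what sits at the reacting atoms in the drawing: `[BH3-:8][NH3+:7].COC(=O)OC[C:6](C)=[O:4]>>[BH2:8][NH2:7].COC(=O)OC[C@@H:6](C)[OH:4]`. The step drawn here, read from left to right, is a transfer of two hydrogens from an amine borane to a carbonyl group.

The amine borane on the left is one boron, B8, joined by a single bond to one nitrogen, N7. B8 carries three hydrogens and a formal negative charge, N7 three hydrogens and a formal positive charge. Of these six hydrogens two move: call them H8 on B8 and H7 on N7.

The other molecule is a ketone. Its carbonyl carbon C6 is double-bonded to O4 and has two carbon neighbours: a methyl group and a methylene group. That methylene group is joined through an oxygen to a carbonate carbon, which has a doubly bonded oxygen and a methoxy group of its own. None of these carbonate atoms carries a label, and the drawing keeps them as they are.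

Now the changes. Two bonds break, H7-N7 and B8-H8. Two bonds form, H7-O4 and H8-C6. C6-O4 drops to a single bond.

What is new on the right is an alcohol: C6 now bears the former H8 and is a stereocentre, drawn with one configuration, and O4 now bears the former H7. B8 and N7 each keep two hydrogens, and as drawn neither has a formal charge.

Gas phase, electronic energies, barriers from the complex of the two partners; the geometries come from B3LYP-D3(BJ)/def2-SVP. Counted from the separated molecules this step's barrier at B3LYP-D3(BJ)/def2-SVP is negative, -1.6 kcal/mol: the two first bind to a complex 16.0 kcal/mol below them, and the saddle point still lies below where they started; so the barriers here count from that complex. Keep basis-set superposition in mind: with a double-zeta basis, partners that sit close use each other's basis functions, so the complex and the saddle point both come out a few kcal/mol too low relative to the separated molecules. From B3LYP-D3(BJ)/def2-SVP to ωB97M-V/def2-TZVP this step's barrier goes from 14.4 kcal/mol to 17.3 kcal/mol: by +2.9 kcal/mol. Of its class 155 steps are computed alike: for them that move has a median of +3.4 kcal/mol, and eight of ten lie between +2.4 kcal/mol and +4.3 kcal/mol: this step lies inside that span. A next step of this class computed alike: its barrier at B3LYP-D3(BJ)/def2-SVP plus the class's median, give or take 1.0 kcal/mol, is what to expect at ωB97M-V/def2-TZVP: it held in eight of ten or more of these steps. For this step too the sum came within the allowance: 17.8 kcal/mol, 0.5 kcal/mol from its barrier at ωB97M-V/def2-TZVP; taken as it is, the barrier at B3LYP-D3(BJ)/def2-SVP misses that at ωB97M-V/def2-TZVP by 2.9 kcal/mol; this step is one of the 155 steps counted.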